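Two bonds have to be made in `CC(=O)[CH:9]=[N+:6]=[N-:1].Fc1cccc(C[C:8]#[CH:3])c1>>CC(=O)[C@@H:9]1[N:6]=[N:1][CH:3]=[C:8]1Cc1cccc(F)c1`: C9-C8 and N1-C3. Nothing has to break outright. Of the bonds already drawn, C9-N6 drops to a single bond, and C8-C3, a triple bond in the reactant, drops to a double bond. C9 is the diazo carbon and carries the carbonyl group, N1 is the terminal nitrogen of the diazo group, C3 is the terminal carbon of the triple bond, and C8 carries the fluorobenzyl group. In the product a ring closes through C9, N6, N1, C3 and C8. The step drawn here, read from left to right, is a 1,3-dipolar cycloaddition of a diazo compound to an alkyne.

The saddle point and the minima on both sides were optimised at B3LYP-D3(BJ)/def2-SVP in gas phase. At the saddle point the reacting atoms form a ring of five atoms. The structure is s-trans: the oxygen of the carbonyl group on C9 lies on the side of its bond to C9 away from the double bond C9-N6. How high does this saddle point stand above the complex of the two partners? How far does that number differ from level to level on these same structures, and what does the reaction energy read at each? Energies are given in electronic energy at B3LYP-D3(BJ)/def2-SVP in the gas phase and a barrier is counted from the complex of the two partners, unless something else is named. The calculation gives a barrier that comes to 21.6 kcal/mol above the complex of the two partners, in electronic energy at B3LYP-D3(BJ)/def2-SVP in the gas phase. The step as a whole carries a reaction energy that comes to -40.1 kcal/mol between the minima at the two ends of the path, in electronic energy at B3LYP-D3(BJ)/def2-SVP in the gas phase.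

Every other level is a single point on those structures. Take away the dispersion term and keep the basis set, and the level is B3LYP/def2-SVP. That single point yields a barrier that comes to 23.3 kcal/mol above the complex of the two partners, in electronic energy at B3LYP/def2-SVP//B3LYP-D3(BJ)/def2-SVP in the gas phase. Its counterpart for the whole step is a reaction energy that comes to -39.5 kcal/mol between the minima at the two ends of the path, in electronic energy at B3LYP/def2-SVP//B3LYP-D3(BJ)/def2-SVP in the gas phase. Going from B3LYP-D3(BJ)/def2-SVP to B3LYP/def2-SVP//B3LYP-D3(BJ)/def2-SVP, in electronic energy in the gas phase, raises the barrier, counted from the complex of the two partners, by 1.7 kcal/mol.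

Now the basis set changes, with the dispersion term still absent: B3LYP/6-31G(d). This single point delivers a barrier that comes to 22.0 kcal/mol above the complex of the two partners, in electronic energy at B3LYP/6-31G(d)//B3LYP-D3(BJ)/def2-SVP in the gas phase. For the whole step it delivers a reaction energy that comes to -42.2 kcal/mol between the minima at the two ends of the path, in electronic energy at B3LYP/6-31G(d)//B3LYP-D3(BJ)/def2-SVP in the gas phase. Going from B3LYP-D3(BJ)/def2-SVP to B3LYP/6-31G(d)//B3LYP-D3(BJ)/def2-SVP, in electronic energy in the gas phase, moves the barrier, counted from the complex of the two partners, by 0.4 kcal/mol: the two values count as about the same.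

The dispersion term returns next, with another basis set. What stands there for the barrier? The saddle point comes out with a barrier that comes to 23.5 kcal/mol above the complex of the two partners, in electronic energy at B3LYP-D3(BJ)/def2-TZVP//B3LYP-D3(BJ)/def2-SVP in the gas phase. The step as a whole comes out with a reaction energy that comes to -35.2 kcal/mol between the minima at the two ends of the path, in electronic energy at B3LYP-D3(BJ)/def2-TZVP//B3LYP-D3(BJ)/def2-SVP in the gas phase. Going from B3LYP-D3(BJ)/def2-SVP to B3LYP-D3(BJ)/def2-TZVP//B3LYP-D3(BJ)/def2-SVP, in electronic energy in the gas phase, raises the barrier, counted from the complex of the two partners, by 1.9 kcal/mol.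

Two further functionals remain, each with a basis set of its own. The next is M06-2X/6-311+G(d,p). Its single point brings a barrier that comes to 25.1 kcal/mol above the complex of the two partners, in electronic energy at M06-2X/6-311+G(d,p)//B3LYP-D3(BJ)/def2-SVP in the gas phase. Over the whole step it brings a reaction energy that comes to -39.8 kcal/mol between the minima at the two ends of the path, in electronic energy at M06-2X/6-311+G(d,p)//B3LYP-D3(BJ)/def2-SVP in the gas phase. Going from B3LYP-D3(BJ)/def2-SVP to M06-2X/6-311+G(d,p)//B3LYP-D3(BJ)/def2-SVP, in electronic energy in the gas phase, raises the barrier, counted from the complex of the two partners, by 3.5 kcal/mol.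

The series closes with ωB97X-D/def2-TZVP. On the same structures the saddle point receives a barrier that comes to 26.7 kcal/mol above the complex of the two partners, in electronic energy at ωB97X-D/def2-TZVP//B3LYP-D3(BJ)/def2-SVP in the gas phase. The whole step receives a reaction energy that comes to -42.0 kcal/mol between the minima at the two ends of the path, in electronic energy at ωB97X-D/def2-TZVP//B3LYP-D3(BJ)/def2-SVP in the gas phase. Going from B3LYP-D3(BJ)/def2-SVP to ωB97X-D/def2-TZVP//B3LYP-D3(BJ)/def2-SVP, in electronic energy in the gas phase, raises the barrier, counted from the complex of the two partners, by 5.1 kcal/mol.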